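`C[C:7](C)=[CH2:2].Fc1cc(F)cc([C:1](=[O:6])[O:9][OH:3])c1>>C[C:7]1(C)[CH2:2][O:3]1.Fc1cc(F)cc([C:1]([OH:6])=[O:9])c1`

`C[C:7](F)=[CH2:2].Fc1cc(F)cc([C:1](=[O:6])[O:9][OH:3])c1>>C[C@:7]1(F)[CH2:2][O:3]1.Fc1cc(F)cc([C:1]([OH:6])=[O:9])c1`

One class holds both reactions shown: taken from left to right as drawn, either one is an epoxidation of an alkene by a peracid (the Prilezhaev reaction).

Both reactions share one peracid on the left-hand side and one carboxylic acid on the right-hand side, each built on a benzene ring with two fluorine atoms. In the peracid, C1 carries O6 by a double bond and O9 by a single bond, O9 is joined to O3, and O3 is joined to H3. Beside the peracid stands an alkene with a double bond between its methylene end C2 and C7. The methyl member has isobutene here, with two methyl groups on C7; the fluoro member has a propene with one methyl group and one fluorine atom on C7. The right-hand side of each reaction holds an epoxide, a three-membered ring of C2, C7 and O3, beside the acid, where the former H3 is bonded to O6. The new bonds are C2-O3, C7-O3 and H3-O6; O3-H3 and O3-O9 are gone. C2-C7 drops to a single bond, C1-O6 drops to a single bond, and O9-C1 rises to a double bond. The group that differs is one of the two substituents on C7: a methyl group in the methyl member, a fluorine atom in the fluoro member. It stands directly on an atom whose bonds change, on the alkene carbon C7 on the left-hand side and on the ring carbon C7, bonded to O3, on the right-hand side.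

One definition serves both members: right-hand side less left-hand side, taken between the separate, relaxed molecules of the two sides; two reaction energies within 1.0 kcal/mol of each other are too close to call; otherwise the more negative one is named as the lower; the structures of reactants and products were optimised once, at B3LYP-D3(BJ)/def2-SVP, and both levels use them; only the level changes; the reaction energies stay electronic and in the gas phase.

For the reaction energy at B3LYP-D3(BJ)/def2-SVP the calculation returns -50.5 kcal/mol for the methyl member and -52.9 kcal/mol for the fluoro member; the two differ by 2.4 kcal/mol, with the fluoro member the lower.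

The methyl member's reaction energy at B3LYP-D3(BJ)/def2-TZVP amounts to -47.8 kcal/mol, the fluoro member's to -49.7 kcal/mol, so that the fluoro member lies 1.9 kcal/mol lower.

Subtracting the methyl member's reaction energy from the fluoro member's gives the energy of a formal exchange: the fluoro member's reaction forwards, the methyl member's backwards.

From B3LYP-D3(BJ)/def2-SVP to B3LYP-D3(BJ)/def2-TZVP, +2.7 kcal/mol is the shift of the methyl member's reaction energy and +3.2 kcal/mol that of the fluoro member's; with its sign, the difference is -2.4 kcal/mol before and -1.9 kcal/mol after the change, 0.5 kcal/mol apart.

Within the class (756 counted pairs from 492 reactions), signs aside, the median is 2.8 kcal/mol for a reaction energy's shift and 0.2 kcal/mol for a difference's change, and 0.5 kcal/mol bounds the change in eight pairs out of ten; a lower member is named at B3LYP-D3(BJ)/def2-SVP in 418 pairs; at B3LYP-D3(BJ)/def2-TZVP that member stays lower in 401, gives way in none, and the call is too close in 17; the pairs counted for the class include this pair.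

For one more pair from the class, the difference at B3LYP-D3(BJ)/def2-SVP is kept as the estimate at B3LYP-D3(BJ)/def2-TZVP, with 0.5 kcal/mol either way covering eight cases out of ten; the ranking is kept in 401 of 418 ranked pairs; for a single reaction energy the median shift is 2.8 kcal/mol: at least twice a difference's 0.2 kcal/mol; the accuracy of either level is not what these counts test.

The rule, applied to this pair, misses by 0.5 kcal/mol, within the 0.5 kcal/mol allowed; the ranking is the same both times: the fluoro member lies lower at B3LYP-D3(BJ)/def2-SVP and at B3LYP-D3(BJ)/def2-TZVP.

How often such an estimate holds was counted on some computed cases of the class; for further cases it may hold less often.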